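`N#C[C:6]#[N+:5][O-:2].CC[C:1](C=O)=[CH2:8]`

Student: How high is the barrier of this cycloaddition, and what does each level of theory give for it?

Tutor: Begin with the bonds. C6-C8 forms and O2-C1 forms; those are the two new bonds. Write the whole step out with its labels: `N#C[C:6]#[N+:5][O-:2].CC[C:1](C=O)=[CH2:8]>>CC[C@:1]1(C=O)[O:2][N:5]=[C:6](C#N)[CH2:8]1`. One reactant is `N#C[C:6]#[N+:5][O-:2]`, in which C6 carries a cyano group and is triply bonded to N5, and N5 holds the positive formal charge beside the negatively charged O2. The other reactant is `CC[C:1](C=O)=[CH2:8]`, where C1 bears an ethyl group and an aldehyde group and is doubly bonded to the methylene end C8. In the product `CC[C@:1]1(C=O)[O:2][N:5]=[C:6](C#N)[CH2:8]1` C6-N5 drops to a double bond and C8-C1 drops to a single bond. C1 ends up bound to O2, and C8 to C6, so a ring closes. At the saddle point the reacting atoms form a ring of five atoms, and the aldehyde's carbonyl group is s-cis to the reacting C8-C1 double bond.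

Before any energy, a word on what the numbers mean: the level is B3LYP-D3(BJ)/def2-SVP in the gas phase and the energies are given in electronic energy, unless something else is named; a barrier is counted from the separated molecules. The saddle point and the minima on both sides were optimised at that level, and every other level is a single point on those structures.

Now your question splits in two. What barrier does each level give? And how does each of the other three differ from the geometry's own level?

For the barriers, with the saddle point and the minima on both sides kept as optimised at B3LYP-D3(BJ)/def2-SVP, the barrier in electronic energy above the separated molecules in the gas phase comes to 8.8 kcal/mol at B3LYP-D3(BJ)/def2-SVP, 13.1 kcal/mol at B3LYP/6-31G(d), 10.9 kcal/mol at B3LYP-D3(BJ)/def2-TZVP and 13.5 kcal/mol at M06-2X/6-311+G(d,p).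

The reaction energies come next, in the same order of levels. At the geometry's own level the calculation finds a -39.3 kcal/mol reaction energy in electronic energy between the separate, relaxed molecules of the two sides at B3LYP-D3(BJ)/def2-SVP in the gas phase. The second entry is a -37.5 kcal/mol reaction energy in electronic energy between the separate, relaxed molecules of the two sides at B3LYP/6-31G(d)//B3LYP-D3(BJ)/def2-SVP in the gas phase. Then comes a -36.1 kcal/mol reaction energy in electronic energy between the separate, relaxed molecules of the two sides at B3LYP-D3(BJ)/def2-TZVP//B3LYP-D3(BJ)/def2-SVP in the gas phase. The fourth is a -48.5 kcal/mol reaction energy in electronic energy between the separate, relaxed molecules of the two sides at M06-2X/6-311+G(d,p)//B3LYP-D3(BJ)/def2-SVP in the gas phase.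

Now the shifts of the barrier. To start, in electronic energy in the gas phase, the change from B3LYP-D3(BJ)/def2-SVP to B3LYP/6-31G(d)//B3LYP-D3(BJ)/def2-SVP raises the barrier, counted from the separated molecules, by 4.3 kcal/mol. Next, in electronic energy in the gas phase, the change from B3LYP-D3(BJ)/def2-SVP to B3LYP-D3(BJ)/def2-TZVP//B3LYP-D3(BJ)/def2-SVP raises the barrier, counted from the separated molecules, by 2.1 kcal/mol. Finally, in electronic energy in the gas phase, the change from B3LYP-D3(BJ)/def2-SVP to M06-2X/6-311+G(d,p)//B3LYP-D3(BJ)/def2-SVP raises the barrier, counted from the separated molecules, by 4.7 kcal/mol.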